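`CC(C)=[C:7]1[O:3][C:2](=O)[C@@H:9]1c1ncco1`

Groups first: C9 carries one hydrogen and an oxazole ring, and its neighbour C7 carries an exocyclic double bond to a carbon with two methyl groups, all as drawn in `CC(C)=[C:7]1[O:3][C:2](=O)[C@@H:9]1c1ncco1>>CC(C)=[C:7]=[CH:9]c1ncco1.O=[C:2]=[O:3]`. As drawn, from left to right, this step is a loss of carbon dioxide from a 4-alkylidene beta-lactone to an allene. Note to self on the left side: the ring holds four atoms, C7, O3, C2 and C9. C2 is the carbonyl carbon, bonded to O3 in the ring, to C9, and to a carbonyl oxygen outside the ring. O3 links C2 to C7. The oxazole is attached to C9 through its carbon between nitrogen and oxygen. Two ring bonds break, C9-C2 and O3-C7, and these two share no atom. The ring opens into two fragments: C2 with both oxygens, and C7 with C9. C9-C7 rises to a double bond, giving C7 two double bonds, one to C9 and one to the carbon with the methyl groups. C9 now bears just its hydrogen and the oxazole. C2-O3 rises to a double bond, and C2 ends up in carbon dioxide. Both barriers are electronic energies in the gas phase, counted from the reactant at its lowest located minimum, on geometries from B3LYP-D3(BJ)/def2-SVP. This step's barrier is 44.1 kcal/mol at B3LYP/def2-SVP and 43.3 kcal/mol at B3LYP-D3(BJ)/def2-SVP: it moves by -0.8 kcal/mol. Among the 60 steps of its class computed alike the median move is -0.8 kcal/mol; between -1.4 kcal/mol and -0.4 kcal/mol lie eight of ten: this step lies inside that span. What carries over to a next step computed alike is the barrier at B3LYP/def2-SVP plus the class's median, with an allowance of 0.6 kcal/mol, as an estimate of the barrier at B3LYP-D3(BJ)/def2-SVP: the sum lay that near in eight of ten or more of the steps counted. This step itself: 44.1 kcal/mol at B3LYP/def2-SVP against 43.3 kcal/mol at B3LYP-D3(BJ)/def2-SVP, 0.8 kcal/mol apart; with the median added 43.3 kcal/mol, 0.0 kcal/mol apart: within the allowance. This step is itself among the 60 steps counted.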